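In `[CH2:1]=[N+:3]=[N-:4]` the methylene carbon C1 is bonded to N3, and N3 to the terminal nitrogen N4. In `[CH2:6]=[C:2](C)C=O` the alkene carbon C2 bears a methyl group and an aldehyde group, whereas C6 is an unsubstituted methylene end. In the product `C[C@:2]1(C=O)[CH2:6][CH2:1][N:3]=[N:4]1` C1-C6 forms and N4-C2 forms, so a five-membered ring closes in which C2 has four non-hydrogen neighbours.

The forecaster reasoned that the aldehyde group next to the alkene makes it a good partner for the dipole, so that the climb should stay small. It reasoned that the methyl group on C2 would add something to the climb. The forecaster thought that trading two pi bonds for two sigma bonds would release much energy, and that the lost conjugation between alkene and aldehyde would take a part of it back.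

A convention comes before any number: unless something else is named, an energy here is an electronic energy at ωB97M-V/def2-TZVP on geometries from B3LYP-D3(BJ)/def2-SVP in the gas phase, and a barrier is counted from the separated molecules. For the saddle point, whose reacting atoms form a ring of five and whose aldehyde carbonyl group is s-cis to the reacting double bond beside it, the calculation gives a 12.3 kcal/mol barrier in electronic energy above the separated molecules at ωB97M-V/def2-TZVP//B3LYP-D3(BJ)/def2-SVP in the gas phase. On the height of the saddle point, the blind forecast of 13.0 kcal/mol for the barrier in electronic energy above the separated molecules at ωB97M-V/def2-TZVP//B3LYP-D3(BJ)/def2-SVP in the gas phase lies 0.7 kcal/mol over the calculated value and counts as a hit. The blind forecast of -36.0 kcal/mol for the reaction energy in electronic energy between the separate, relaxed molecules of the two sides at ωB97M-V/def2-TZVP//B3LYP-D3(BJ)/def2-SVP in the gas phase lies 0.6 kcal/mol under the calculated value and counts as a hit.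

The same saddle point carries other numbers once the kind of energy changes. With zero-point energy it shows a 14.2 kcal/mol barrier in electronic energy with zero-point energy above the separated molecules at ωB97M-V/def2-TZVP//B3LYP-D3(BJ)/def2-SVP in the gas phase, and the enthalpy version is a 13.4 kcal/mol barrier in enthalpy above the separated molecules at ωB97M-V/def2-TZVP//B3LYP-D3(BJ)/def2-SVP in the gas phase. The free-energy version is a 25.5 kcal/mol barrier in free energy (harmonic, 1 atm) above the separated molecules at ωB97M-V/def2-TZVP//B3LYP-D3(BJ)/def2-SVP in the gas phase. In the treatment of low modes after Grimme, the entropy of each vibration lies between that of a harmonic oscillator and that of a free rotor, closer to the rotor the softer the vibration, while zero-point energy and enthalpy stay harmonic. This treatment yields a 25.8 kcal/mol barrier in free energy (low modes after Grimme, 1 atm) above the separated molecules at ωB97M-V/def2-TZVP//B3LYP-D3(BJ)/def2-SVP in the gas phase. Changing the standard state leaves a 23.9 kcal/mol barrier in free energy (low modes after Grimme, 1 M) above the separated molecules at ωB97M-V/def2-TZVP//B3LYP-D3(BJ)/def2-SVP in the gas phase.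

The remaining choice is the starting point of the count. Taken from the complex that the two molecules form, the result is a 13.5 kcal/mol barrier in electronic energy above the complex of the two partners at ωB97M-V/def2-TZVP//B3LYP-D3(BJ)/def2-SVP in the gas phase, and in free energy it is a 17.3 kcal/mol barrier in free energy (harmonic, 1 atm) above the complex of the two partners at ωB97M-V/def2-TZVP//B3LYP-D3(BJ)/def2-SVP in the gas phase. For the geometry level, counted from the complex of the two partners the barrier in electronic energy at B3LYP-D3(BJ)/def2-SVP in the gas phase is 2.9 kcal/mol higher than counted from the separated molecules. The depth of the complex is no sharp number here: in a double-zeta basis close partners borrow each other's basis functions, and that lowers both the complex and the transition state by a few kcal/mol against the separated molecules.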